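Look with me at the reactant, `[H]/N=C(\[C:2](O)=[C:3](\C)O)[NH:6]C`, and read off what sits around the reacting atoms. C3 carries a methyl group and a hydroxyl group and is drawn with a double bond to C2. C2 bears a hydroxyl group of its own and is joined to the carbon of the imine. That same imine carbon holds N6, an amine nitrogen with one hydrogen and one methyl group. What has to happen? The product, `[H]/N=C1\[C-:2](O)[C@@:3](C)(O)[N@@H+:6]1C`, tells you: N6-C3 forms, and C2-C3 drops to a single bond. In the drawing N6 then bears a positive formal charge and C2 a negative one. How many reacting atoms make up the ring at the saddle point? Four.

The saddle point and the minima on both sides of it were optimised at B3LYP-D3(BJ)/def2-SVP, and each further level is a single point on those geometries. Now you have questions to put. How high is the climb to this saddle point? How does the number move when you change the level? Before any energy you need the convention: unless something else is named, an energy here is an electronic energy at B3LYP-D3(BJ)/def2-SVP in the gas phase, and a barrier is counted from the minimum at the reactant end of the path.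

Take the shifts before the barriers themselves. Start with the dispersion term: the calculation gives that at B3LYP-D3(BJ)/def2-SVP, in electronic energy, the D3(BJ) dispersion term moves the barrier, counted from the minimum at the reactant end of the path, by 0.5 kcal/mol, which counts as about the same. Next, go over to the third level: the calculation gives that in electronic energy in the gas phase, the change from B3LYP-D3(BJ)/def2-SVP to ωB97M-V/def2-TZVP//B3LYP-D3(BJ)/def2-SVP lowers the barrier, counted from the minimum at the reactant end of the path, by 1.9 kcal/mol.

And the barriers? Read them in the order of the levels you have just walked through. According to the calculation, the barrier in electronic energy above the minimum at the reactant end of the path in the gas phase, always with the saddle point and the minima on both sides as optimised at B3LYP-D3(BJ)/def2-SVP, comes to 59.6 kcal/mol at B3LYP-D3(BJ)/def2-SVP, 60.0 kcal/mol at B3LYP/def2-SVP and 57.7 kcal/mol at ωB97M-V/def2-TZVP.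

What about the other end of the path? At the geometry's own level the calculation gives a reaction energy in electronic energy between the minima at the two ends of the path at B3LYP-D3(BJ)/def2-SVP in the gas phase that comes to 50.8 kcal/mol. With the dispersion term left out it gives a reaction energy in electronic energy between the minima at the two ends of the path at B3LYP/def2-SVP//B3LYP-D3(BJ)/def2-SVP in the gas phase that comes to 51.4 kcal/mol. For the third level it gives a reaction energy in electronic energy between the minima at the two ends of the path at ωB97M-V/def2-TZVP//B3LYP-D3(BJ)/def2-SVP in the gas phase that comes to 45.3 kcal/mol.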